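`c1cc(-[c:9]2[c:5]([O:2][CH2:12][CH:6]=[CH2:10])[cH:7][cH:4][cH:3][cH:1]2)co1`

C9 is a carbon of the benzene ring and carries a furan ring, joined through one of the furan's carbons. C5 stands next to C9 in the benzene ring and carries O2. On O2 sits an allyl chain: the methylene C12, then C6, then the terminal methylene C10. C9 bears no hydrogen.

The reaction as drawn is `c1cc(-[c:9]2[c:5]([O:2][CH2:12][CH:6]=[CH2:10])[cH:7][cH:4][cH:3][cH:1]2)co1>>c1cc([C@@:9]2([CH2:10][CH:6]=[CH2:12])[C:5](=[O:2])[CH:7]=[CH:4][CH:3]=[CH:1]2)co1`.

The step drawn here, read from left to right, is a Claisen-type [3,3]-sigmatropic rearrangement of an allyl vinyl or allyl aryl ether, sulfide or amine.

C9-C10 forms and O2-C12 breaks. C5-O2 rises to a double bond, C12-C6 rises to a double bond and C6-C10 drops to a single bond. C9 ends up bonded to four carbons, one of them in the furan ring. The path runs through a boat-shaped saddle point.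

The forecaster reasoned that the barrier would rest on three costs: the loss of the aromatic ring, the substitution at C9 and the penalty of the boat. The forecaster expected O2-C12 to run ahead of C9-C10, since the oxygen lone pair and the ring should stabilise the partial charges that develop as that bond loosens. The forecaster thought that C9-C10 would form only once the allyl fragment was well positioned. The forecaster pictured a central transition state, with O2-C12 long and mostly broken and C9-C10 still long. The whole change should run in a single stage, with no intermediate and no shoulder.

In the calculation, the level is B3LYP-D3(BJ)/def2-SVP in the gas phase and the energies are given in electronic energy, unless something else is named; a barrier is counted from the minimum at the reactant end of the path. By bond order is meant the Wiberg bond order in the IAO basis.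

Look at C9-C10 and O2-C12 on the path: at 1% of the stretch of the path in which the bonds change the electronic energy at B3LYP-D3(BJ)/def2-SVP in the gas phase is 11.5 kcal/mol above the minimum at the reactant end of the path, with C9-C10 at 2.83 Å (bond order 0.01), O2-C12 at 1.57 Å (0.83).

Where on the path does the transition state lie?

The transition state comes at 58% of the stretch of the path in which the bonds change. Back to C9-C10 and O2-C12: at 58% of the stretch of the path in which the bonds change the electronic energy at B3LYP-D3(BJ)/def2-SVP in the gas phase is 33.7 kcal/mol above the minimum at the reactant end of the path, with C9-C10 at 2.37 Å (bond order 0.29), O2-C12 at 2.48 Å (0.14). As to its place on the way, the blind forecast that the transition state would be central holds: judged by how far the bond changes have come at the transition state, 58% on average (under 40% early, over 60% late), the transition state is central; the per cent of the stretch says where it lies on the way, which is another measure.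

Do O2-C12 and C9-C10 change together, or one after the other?

The blind forecast that O2-C12 would change before C9-C10 along the path holds: along the path O2-C12 changes before C9-C10. O2-C12 is half changed at 28% of the stretch of the path in which the bonds change, and C9-C10 is half changed at 73% of that stretch.

How many stages does the path have?

The blind forecast that the path would run in one stage holds: along the path the bonds change in one stage.

What does the climb to the transition state cost?

The climb carries a 42.0 kcal/mol barrier in electronic energy above the minimum at the reactant end of the path at ωB97M-V/def2-TZVP//B3LYP-D3(BJ)/def2-SVP in the gas phase. Beside it stands a 33.7 kcal/mol barrier in electronic energy above the minimum at the reactant end of the path at B3LYP-D3(BJ)/def2-SVP in the gas phase. The blind forecast of 36.0 kcal/mol for the barrier in electronic energy above the minimum at the reactant end of the path at B3LYP-D3(BJ)/def2-SVP in the gas phase was 2.3 kcal/mol too high.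

The point at 58% of the stretch of the path in which the bonds change is not the path's end: its energy stands 18.3 kcal/mol above the minimum at the product end of the path. The calculation gives a reaction energy of 15.4 kcal/mol in electronic energy between the minima at the two ends of the path at B3LYP-D3(BJ)/def2-SVP in the gas phase.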